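`CC(=O)/[CH:5]=[CH:1]\[CH:9]=[CH:3]/[CH:7]=[CH2:6]>>CC(=O)[C@H:5]1[CH2:6][CH:7]=[CH:3][CH:9]=[CH:1]1`

`C[Si](C)(C)/[CH:5]=[CH:1]\[CH:9]=[CH:3]/[CH:7]=[CH2:6]>>C[Si](C)(C)[C@@H:5]1[CH2:6][CH:7]=[CH:3][CH:9]=[CH:1]1`

Taken from left to right as drawn, the one reaction is a 6 pi electrocyclic ring closure and so is the other.

The single change between the two structures is the group on C5: the acetyl member carries an acetyl group there, bonded through its carbonyl carbon, and the trimethylsilyl member carries a trimethylsilyl group, bonded through silicon. On the left-hand side of each reaction stands an open chain of six carbons, running from C5 through C1, C9, C3 and C7 to C6, with its double bonds at C1-C5, C3-C9 and C6-C7. On the right-hand side of each stands a six-membered carbon ring with two double bonds. The changes are the same in both members. C6-C5 is the new bond, and it closes the ring. C1-C5, C3-C9 and C6-C7 each drop to a single bond, while C9-C1 and C7-C3 each rise to a double bond. The changed group stands directly on an atom whose bonds change, on both sides of each reaction. On the left-hand side, C5 is a doubly bonded chain end; on the right-hand side, it is a ring carbon singly bonded to C1 and C6.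

At neither level is a structure relaxed again: reactants and products stand as optimised at B3LYP-D3(BJ)/def2-SVP; which member has the lower, that is the more negative, reaction energy is said only for differences above 1.0 kcal/mol; the four reaction energies are electronic energies, computed for the gas phase; either member's reaction energy is a difference between the reactant and the product, each at its lowest located minimum: right-hand side less left-hand side.

Taken at B3LYP/def2-SVP, the reaction energy is -9.9 kcal/mol in the acetyl member's case and -12.4 kcal/mol in the trimethylsilyl member's, so that the trimethylsilyl member lies 2.5 kcal/mol lower.

The acetyl member's reaction energy at B3LYP-D3(BJ)/def2-SVP amounts to -13.1 kcal/mol, the trimethylsilyl member's to -16.8 kcal/mol: the trimethylsilyl member is lower in reaction energy by 3.7 kcal/mol.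

The trimethylsilyl member's reaction energy less the acetyl member's equals the energy of an exchange on paper, in which the trimethylsilyl member's reaction runs forwards and the acetyl member's backwards.

On going from B3LYP/def2-SVP to B3LYP-D3(BJ)/def2-SVP the reaction energy of the acetyl member shifts by -3.2 kcal/mol, the one of the trimethylsilyl member by -4.4 kcal/mol; the difference was -2.5 kcal/mol and becomes -3.7 kcal/mol: a change of 1.2 kcal/mol.

Within the class (108 counted pairs from 88 reactions), this change of level shifts a reaction energy by 1.0 kcal/mol and the difference within a pair by 0.4 kcal/mol, median sizes; in eight pairs out of ten the difference changes by at most 1.0 kcal/mol; a lower member is named at B3LYP/def2-SVP in 78 pairs; at B3LYP-D3(BJ)/def2-SVP that member stays lower in 75, gives way in none, and the call is too close in 3; this pair is part of that count.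

In the case of one more pair from this class, carry the difference at B3LYP/def2-SVP over unchanged; eight times out of ten the difference at B3LYP-D3(BJ)/def2-SVP lies within 1.0 kcal/mol of that; in 75 of the 78 ranked pairs the lower member stays the same; one reaction energy alone shifts by 1.0 kcal/mol in the median, at least double the 0.4 kcal/mol of a difference; what is measured is the change of level, not the error of either level.

Held against that rule, this pair's difference changes by 1.2 kcal/mol, outside the rule's 1.0 kcal/mol; and the trimethylsilyl member keeps the lower reaction energy from B3LYP/def2-SVP to B3LYP-D3(BJ)/def2-SVP.

How often such an estimate holds was counted on some computed cases of the class; for further cases it may hold less often.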